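`CCC(=O)[N-:8][N+:5](C)=[CH2:2].C1CC1[C:7]#[CH:1]`

Question: what does this step make and unmake, atom by atom, in the structures as drawn? A propanoyl group sits on N8, a methyl group on N5 and two hydrogens on C2, while a cyclopropyl group sits on C7 and one hydrogen on C1: `CCC(=O)[N-:8][N+:5](C)=[CH2:2].C1CC1[C:7]#[CH:1]>>CCC(=O)[N:8]1[N:5](C)[CH2:2][CH:1]=[C:7]1C1CC1`. As drawn, from left to right, this step is a 1,3-dipolar cycloaddition of an azomethine imine to an alkyne. The azomethine imine `[CH2:2]=[N+:5](C)[N-:8]C(=O)CC` is a chain of three atoms, C2, N5 and N8, with C2 and N5 doubly bonded, a formal positive charge on N5 and a formal negative charge on N8. The alkyne `[CH:1]#[C:7]C1CC1` has its triple bond between C1 and C7, with C1 as the terminal carbon. On the product side stands one neutral molecule, `CCC(=O)[N:8]1[C:7](C2CC2)=[CH:1][CH2:2][N:5]1C`, a five-membered ring with two nitrogens side by side and one carbon-carbon double bond. Two new bonds appear: C2-C1 forms between the methylene end and the terminal alkyne carbon, and N8-C7 forms between the acylated nitrogen and the carbon bearing the cyclopropyl group. No bond is gone outright. C2-N5 drops to a single bond, and C1-C7 drops from a triple to a double bond. The formal charges on N5 and N8 are gone in the product. The two levels differ in how the energy is computed, not in the structures: the geometries are those of B3LYP-D3(BJ)/def2-SVP; the comparison is of electronic energies in the gas phase; a reaction energy is the difference between the separate, relaxed molecules of the two sides. The reaction energy of this step is -55.4 kcal/mol at B3LYP/def2-SVP, -64.0 kcal/mol at B3LYP-D3(BJ)/def2-SVP, a shift of -8.6 kcal/mol. Within the class, over 137 counted steps, the median shift is -7.9 kcal/mol and eight of ten fall between -9.4 kcal/mol and -6.8 kcal/mol; this step, one of those counted, lies inside that span. On a further step of the class, take 7.9 kcal/mol off its reaction energy at B3LYP/def2-SVP to estimate the one at B3LYP-D3(BJ)/def2-SVP, give or take 1.5 kcal/mol, that span's farthest reach from its median; such a margin covers the move from one level to the other and says nothing of the error left at the second. For this step the rule yields -55.4 kcal/mol less 7.9 kcal/mol, that is -63.3 kcal/mol, against -64.0 kcal/mol at B3LYP-D3(BJ)/def2-SVP, a gap of 0.7 kcal/mol, inside the margin.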